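`C=C[N:4]=[N+:6]=[N-:2].C[C:3](C1CC1)=[CH2:8]`

Every member of this series carries a methyl group on the alkene carbon C3 and a second group that varies, while the other alkene carbon, C8, is a bare methylene end. The partner is the same in all six, the azide `C=C[N:4]=[N+:6]=[N-:2]`, whose nitrogen N4 bears a vinyl group and whose terminal nitrogen N2 bears no substituent. The cyclopropyl member, drawn with its labels, is `C=C[N:4]=[N+:6]=[N-:2].C[C:3](C1CC1)=[CH2:8]>>C=C[N:4]1[N:6]=[N:2][C@@:3](C)(C2CC2)[CH2:8]1`. In each member two new bonds form, N4-C8 and N2-C3, and the three nitrogens of the azide join the two alkene carbons in a triazoline, `C=C[N:4]1[CH2:8][C@:3](C)(C2CC2)[N:2]=[N:6]1` in the cyclopropyl case. C8-C3 drops to a single bond, and N4-N6 drops to a single bond as well. At the transition state the reacting atoms form a ring of five atoms.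

What differs sits directly on C3, at one end of the new N2-C3 bond. Read by the atom attached to C3, the six fall into three sets. In the cyclopropyl, isopropyl and methoxymethyl members that atom is a carbon: cyclopropyl ties it into a three-membered ring, isopropyl gives it two methyl groups, and methoxymethyl makes it a methylene bearing an oxygen, as in `[CH2:8]=[C:3](C)COC`, with one carbon between that oxygen and C3. In the methoxy and ethoxy members an oxygen is attached, as in `C=C(C)OC`, and it carries a methyl or an ethyl group. In the methylsulfonyl member, the alkene `C=C(C)S(C)(=O)=O`, a sulfur is attached, and it carries two oxygens and a methyl group.

The forecaster reasoned that the group on C3 would shape both the electronic match and the space around the new N2-C3 bond. It mistook N2 for the nucleophilic end, which in an azide is the substituted nitrogen, here N4, and on that premise reasoned that N2 would seek the carbon carrying an acceptor. The forecaster expected that methylsulfonyl would have the lowest barrier, in the mistaken belief that this strong acceptor would place electrophilic character on C3 for N2 to attack; such a group makes the far carbon, C8, the electrophilic one. Methoxymethyl was thought to come next because a small and mildly withdrawing group would neither mismatch the regiochemistry nor add much size. The forecaster judged that cyclopropyl would sit a little above methoxymethyl because it would conjugate weakly with the alkene and stay compact. Isopropyl was expected higher again because it would donate electrons and fill the space around C3. The forecaster mistakenly reasoned that the methoxy and ethoxy groups would make C3 electron-rich, though such donors enrich the far carbon C8 instead, and it reasoned that forcing C3 onto the supposedly nucleophilic N2 would give the highest barriers of the six. Ethoxy was expected to end last as a marginally stronger donor and a marginally larger group than methoxy.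

Now the calculation. Unless something else is named, an energy here is an electronic energy at ωB97M-V/def2-TZVP on geometries from B3LYP-D3(BJ)/def2-SVP in the gas phase and a barrier is counted from the separated molecules. The blind forecast that the barriers would rise in the order the methylsulfonyl member, the methoxymethyl member, the cyclopropyl member, the isopropyl member, the methoxy member and the ethoxy member does not hold: in rising order of the barrier in electronic energy above the separated molecules at ωB97M-V/def2-TZVP//B3LYP-D3(BJ)/def2-SVP in the gas phase: the methylsulfonyl member, 19.0 kcal/mol; the isopropyl member, 21.1 kcal/mol, and the methoxymethyl member, 21.2 kcal/mol, and the cyclopropyl member, 21.7 kcal/mol, about the same; the ethoxy member, 25.9 kcal/mol; the methoxy member, 27.7 kcal/mol. The spread of the six comes to a range of 8.7 kcal/mol between the lowest and the highest value of the barrier in electronic energy above the separated molecules at ωB97M-V/def2-TZVP//B3LYP-D3(BJ)/def2-SVP in the gas phase in the series.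

Which quantity changes from member to member along with these barriers? One place to look is the saddle point itself. For the bonds on their way to forming, bond orders are Wiberg bond orders in the IAO basis, at B3LYP-D3(BJ)/def2-SVP. The transition state is early in all six members. How far apart do the atoms of N4-C8 stand there? The carbon-attached members show an N4-C8 distance of 2.16 Å at the transition state of the cyclopropyl member, an N4-C8 distance of 2.17 Å at the transition state of the methoxymethyl member and an N4-C8 distance of 2.17 Å at the transition state of the isopropyl member. The oxygen-attached members show an N4-C8 distance of 2.14 Å at the transition state of the methoxy member and an N4-C8 distance of 2.13 Å at the transition state of the ethoxy member. The sulfur-attached member shows an N4-C8 distance of 2.13 Å at the transition state of the methylsulfonyl member.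

How evenly do the two new bonds change? The carbon-attached members have a synchronicity of 0.97 at the transition state of the cyclopropyl member, a synchronicity of 0.96 at the transition state of the methoxymethyl member and a synchronicity of 0.96 at the transition state of the isopropyl member. The optimised structures of the oxygen-attached members have a synchronicity of 0.98 at the transition state of the methoxy member and a synchronicity of 0.99 at the transition state of the ethoxy member. In the methylsulfonyl member the figure is a synchronicity of 0.95 at the transition state of the methylsulfonyl member. Its two bonds can be read one at a time: N4-C8 has made 34% of its change in bond order at the transition state of the methylsulfonyl member, and N2-C3 has made 31% of its change in bond order. At the transition state of the methylsulfonyl member, N4-C8 and N2-C3 are about equally far along. One figure per member comes from the two bonds jointly. For the oxygen-attached pair, on average the two forming bonds stand at 34% of their change in bond order at the transition state of the methoxy member, and on average the two forming bonds stand at 36% of their change in bond order at the transition state of the ethoxy member. For two of the carbon-attached members, on average the two forming bonds stand at 34% of their change in bond order at the transition state of the isopropyl member, and on average the two forming bonds stand at 34% of their change in bond order at the transition state of the methoxymethyl member.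

Now the reaction energies. In rising order of the reaction energy in electronic energy between the separate, relaxed molecules of the two sides at ωB97M-V/def2-TZVP//B3LYP-D3(BJ)/def2-SVP in the gas phase: the isopropyl member, -35.3 kcal/mol, and the methoxymethyl member, -35.2 kcal/mol, and the cyclopropyl member, -34.9 kcal/mol, and the methylsulfonyl member, -34.7 kcal/mol, about the same; the methoxy member, -30.8 kcal/mol, and the ethoxy member, -30.4 kcal/mol, about the same. Does the reaction energy go along with the barrier here? Among the six members, in every pair that differs in both, the lower barrier in electronic energy above the separated molecules at ωB97M-V/def2-TZVP//B3LYP-D3(BJ)/def2-SVP in the gas phase goes with the lower reaction energy between the separate, relaxed molecules of the two sides; in four further pairs the barrier differs though the reaction energy does not.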